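Which bonds change when this one molecule splits into two, and what does the barrier of the step come to?

Begin with the groups on the reacting atoms as drawn in `C[CH2:1]/[CH:8]=[N:7]\[NH:4]O>>C[CH3:1].O[N:4]=[N+:7]=[CH-:8]`: N4 bears a hydroxyl group and the hydrogen H4, C1 bears a methyl group and two hydrogens of its own, and C8 bears one hydrogen. Sorted by what happens to the bonds, this step stands with steps that start from one molecule, from a public data set, recomputed at one level, in which likewise a carbon-hydrogen bond forms, a carbon-carbon bond breaks, a hydrogen-nitrogen bond breaks and a nitrogen-nitrogen single bond becomes a double bond. Of a structure only the changing bonds, and which of them have an atom in common, decide on membership; 10 non-hydrogen atoms is the largest member's size.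

The reactant is an open chain: C1 is joined to C8 by a single bond, C8 is joined to N7 by a double bond, and N7 is joined to N4 by a single bond. C1 and H4 stand at the two ends of the reacting stretch, and C1-H4 forms between them. C1-C8 breaks and N4-H4 breaks in the same step, and the chain comes apart into two molecules. N4-N7 rises to a double bond. One product is ethane, in which C1 now bears three hydrogens, the former H4 among them, beside its methyl group. The other product is a neutral chain with separated formal charges: C8 bears its hydrogen and a formal negative charge, N7 bears a formal positive charge between two double bonds, and N4 bears the hydroxyl group alone.

One level throughout, B3LYP-D3(BJ)/def2-SVP, gas phase, geometries and harmonic frequencies included; in this class one molecule passes through the saddle point; each barrier is taken from the minimum at the reactant end of the path. A barrier with zero-point energy is the electronic barrier plus the change in the energy that vibrations retain at absolute zero. With zero-point energy the barrier of this step reads 74.5 kcal/mol, in electronic energy 80.1 kcal/mol: they differ by the correction, -5.6 kcal/mol. -5.3 kcal/mol is the median correction over 51 of the class's steps, and -6.0 kcal/mol to -4.7 kcal/mol holds four in five of them; the step told here lies inside that range. A margin of 0.7 kcal/mol around the electronic barrier less 5.3 kcal/mol took in at least four in five of these steps: keep it for a further step. On this step the rule predicts 74.8 kcal/mol, the calculation finds 74.5 kcal/mol, 0.3 kcal/mol away, inside the margin.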